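`CC(C)(C)O[C@@H:5]1[C:7](C)=[CH:2][O:3]1>>CC(C)(C)O/[CH:5]=[C:7](\C)[CH:2]=[O:3]`

`CC(C)O[C@@H:5]1[C:7](C)=[CH:2][O:3]1>>CC(C)O/[CH:5]=[C:7](\C)[CH:2]=[O:3]`

One class holds both reactions shown: taken from left to right as drawn, either one is a four-electron ring opening of a 2H-oxete.

Both reactions start from the same four-membered ring, made of one oxygen and three carbons. Its atoms are O3, C2, C7 and C5, with a double bond between C2 and C7, a methyl group on C7 and an ether oxygen on C5. The right-hand side of each reaction is an open chain, with an aldehyde group made of C2 and O3 at one end and the ether oxygen on C5 at the other. The O3-C5 bond breaks, so the ring is gone on the right-hand side. Every bond drawn on the right joins atoms that are already bonded on the left. C7-C5 rises to a double bond, O3-C2 rises to a double bond, and C2-C7 drops to a single bond. The one group that is changed is the one on C5: a tert-butoxy group in the tert-butoxy member, an isopropoxy group in the isopropoxy member. On each side of each reaction, its oxygen is bonded directly to C5, an atom whose bonds change. The two groups differ further off, at the carbon on that oxygen, two bonds away from C5. This carbon bears three methyl groups in the tert-butoxy member, and two methyl groups and a hydrogen in the isopropoxy member.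

Neither the level nor the medium changes: each number is a reaction energy at B3LYP-D3(BJ)/def2-SVP in the gas phase; a reaction energy is, for both members, the difference between the reactant and the product, each at its lowest located minimum, left-hand side subtracted from right-hand side; two reaction energies within 1.0 kcal/mol of each other are too close to call; otherwise the more negative one is named as the lower; the four numbers rest on the structures optimised at B3LYP-D3(BJ)/def2-SVP, on which the harmonic frequencies are computed at the same level; zero-point correction means adding, for each molecule, the energy that its harmonic vibrations keep at absolute zero.

The tert-butoxy member's reaction energy in electronic energy amounts to -31.7 kcal/mol, the isopropoxy member's to -30.5 kcal/mol; the tert-butoxy member's reaction energy is the lower of the two, by 1.2 kcal/mol.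

The tert-butoxy member has a reaction energy of -32.2 kcal/mol in the zero-point-corrected energy, the isopropoxy member one of -31.1 kcal/mol; the difference comes to 1.1 kcal/mol, and the lower value belongs to the tert-butoxy member.

On paper, the isopropoxy member's reaction forwards and the tert-butoxy member's backwards add up to an exchange, whose energy is the isopropoxy member's reaction energy less the tert-butoxy member's.

The step from electronic energy to the zero-point-corrected energy changes the reaction energy of the tert-butoxy member by -0.5 kcal/mol and that of the isopropoxy member by -0.6 kcal/mol; the difference between the two changes by 0.1 kcal/mol, from +1.2 kcal/mol to +1.1 kcal/mol.

Within the class (367 counted pairs from 263 reactions), signs aside, the median is 0.5 kcal/mol for a reaction energy's shift and 0.1 kcal/mol for a difference's change, and 0.3 kcal/mol bounds the change in eight pairs out of ten; of 302 pairs with a lower member in electronic energy, that member is still the lower in the zero-point-corrected energy in 297, the other one in none, and the call is too close in 5; the pairs counted for the class include this pair.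

On a further pair from this class, the difference in electronic energy serves as the estimate in the zero-point-corrected energy, to within 0.3 kcal/mol eight times out of ten; the ranking is kept in 297 of 302 ranked pairs; for a single reaction energy the median shift is 0.5 kcal/mol: at least twice a difference's 0.1 kcal/mol; what is measured is the change of the kind of energy, not the error of the harmonic treatment.

This pair's own difference changes by 0.1 kcal/mol between the two settings, within the rule's 0.3 kcal/mol; the tert-butoxy member stays the lower member, in electronic energy and in the zero-point-corrected energy.

How often such an estimate holds was counted on some computed cases of the class; for further cases it may hold less often.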